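I look at the drawing first: `FC(F)(F)[C:9]#[N+:5][O-:3].COB(OC)[C:1]#[CH:7]>>COB(OC)[c:1]1[c:9](C(F)(F)F)[n:5][o:3][cH:7]1`. C9 carries a trifluoromethyl group and is joined to N5, and N5 carries O3. The formal positive charge sits on N5 and the negative one on O3. C1 carries a boron atom with two methoxy groups. C7, its partner in the triple bond, carries one hydrogen.

As drawn, from left to right, this step is a 1,3-dipolar cycloaddition of a nitrile oxide to an alkyne.

Two bonds form: C9-C1 and O3-C7. That closes a ring of five atoms: C1, C9, N5, O3 and C7.

What should the energies look like? The forecaster reasoned that the closed ring would bring stabilization beyond a plain swap of pi bonds for sigma bonds. The reaction energy should be negative by more than that swap alone would give. The forecaster reasoned that the trifluoromethyl group would lower the frontier orbitals of the dipole and make it more electrophilic. It thought the boronic ester group would leave the alkyne roughly neutral. The barrier should lie somewhat below that of an unactivated nitrile oxide with an unactivated alkyne.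

Now I fix the terms of the count: the level is ωB97M-V/def2-TZVP//B3LYP-D3(BJ)/def2-SVP in the gas phase, the energies are given in electronic energy and a barrier is counted from the separated molecules, unless something else is named. The calculation finds a 10.3 kcal/mol barrier above the separated molecules, in electronic energy at ωB97M-V/def2-TZVP//B3LYP-D3(BJ)/def2-SVP in the gas phase. As for this climb, the blind forecast of 12.0 kcal/mol for the barrier in electronic energy above the separated molecules at ωB97M-V/def2-TZVP//B3LYP-D3(BJ)/def2-SVP in the gas phase proved 1.7 kcal/mol too high, which counts as a hit.

I move on to the other kinds of energy. Zero-point energy is the vibrational energy a molecule keeps even at absolute zero. With it I reach a 10.8 kcal/mol barrier above the separated molecules, in electronic energy with zero-point energy at ωB97M-V/def2-TZVP//B3LYP-D3(BJ)/def2-SVP in the gas phase. At B3LYP-D3(BJ)/def2-SVP in the gas phase, electronic energy with zero-point energy in place of electronic energy moves the barrier, counted from the separated molecules, by 0.5 kcal/mol: the two values count as about the same. Enthalpy is next, and I get a 10.4 kcal/mol barrier above the separated molecules, in enthalpy at ωB97M-V/def2-TZVP//B3LYP-D3(BJ)/def2-SVP in the gas phase.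

The harmonic treatment gives a 24.1 kcal/mol barrier above the separated molecules, in free energy (harmonic, 1 atm) at ωB97M-V/def2-TZVP//B3LYP-D3(BJ)/def2-SVP in the gas phase. At B3LYP-D3(BJ)/def2-SVP in the gas phase, free energy (harmonic, 1 atm) in place of electronic energy raises the barrier, counted from the separated molecules, by 13.8 kcal/mol. I change the treatment of the low modes and have a 24.7 kcal/mol barrier above the separated molecules, in free energy (low modes after Grimme, 1 atm) at ωB97M-V/def2-TZVP//B3LYP-D3(BJ)/def2-SVP in the gas phase. Then I change the standard state. The harmonic value becomes a 22.2 kcal/mol barrier above the separated molecules, in free energy (harmonic, 1 M) at ωB97M-V/def2-TZVP//B3LYP-D3(BJ)/def2-SVP in the gas phase. With the low modes treated after Grimme, I arrive at a 22.8 kcal/mol barrier above the separated molecules, in free energy (low modes after Grimme, 1 M) at ωB97M-V/def2-TZVP//B3LYP-D3(BJ)/def2-SVP in the gas phase.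

Where does the count begin? So far it began at the separated molecules. The two partners also form a complex, and from there I read a 15.1 kcal/mol barrier above the complex of the two partners, in electronic energy at ωB97M-V/def2-TZVP//B3LYP-D3(BJ)/def2-SVP in the gas phase. Counted from the complex of the two partners the barrier in electronic energy at B3LYP-D3(BJ)/def2-SVP in the gas phase is 7.7 kcal/mol higher than counted from the separated molecules. Keep basis-set superposition in mind: with a double-zeta basis, partners that sit close use each other's basis functions, so the complex and the saddle point both come out a few kcal/mol too low relative to the separated molecules. From that complex, the free energy gives a 16.7 kcal/mol barrier above the complex of the two partners, in free energy (harmonic, 1 M) at ωB97M-V/def2-TZVP//B3LYP-D3(BJ)/def2-SVP in the gas phase.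

Now I go to where the step leads. The path ends with a reaction energy of -82.3 kcal/mol between the minima at the two ends of the path, in electronic energy at ωB97M-V/def2-TZVP//B3LYP-D3(BJ)/def2-SVP in the gas phase. The geometry level gives a reaction energy of -76.6 kcal/mol between the minima at the two ends of the path, in electronic energy at B3LYP-D3(BJ)/def2-SVP in the gas phase. The separate molecules show a reaction energy of -87.2 kcal/mol between the separate, relaxed molecules of the two sides, in electronic energy at ωB97M-V/def2-TZVP//B3LYP-D3(BJ)/def2-SVP in the gas phase. The blind forecast of -60.0 kcal/mol for the reaction energy in electronic energy between the separate, relaxed molecules of the two sides at ωB97M-V/def2-TZVP//B3LYP-D3(BJ)/def2-SVP in the gas phase proved 27.2 kcal/mol too high.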